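`C=C/[CH:2]=[N+:7](/C)[CH2-:1].C/[CH:4]=[CH:5]\OC(F)(F)F`

What stays the same has to be pinned down first. Both reactions use the alkene `C/[CH:4]=[CH:5]\OC(F)(F)F`, with a methyl group on C4 and a trifluoromethoxy group on C5. Both use a dipole built from a methylene end C1, a nitrogen N7 that bears a methyl group, and C2. Two bonds form in both, C2-C5 and C1-C4, and the product carries a ring of five atoms. The double bonds C4-C5 and C2-N7 each drop to a single bond.

The one change sits on C2, an atom that gains a bond: the vinyl member starts from `C=C/[CH:2]=[N+:7](/C)[CH2-:1]`, the acetyl member from `C/[N+:7]([CH2-:1])=[CH:2]/[C:3](C)=O`. What has to be known? How high is each barrier? Does the group on C2 alter C2-C5 alone, or C1-C4 as well? Does charge shift only at the atom carrying the group?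

Any barrier needs its terms stated: the level is ωB97M-V/def2-TZVP//B3LYP-D3(BJ)/def2-SVP in the gas phase, the energies are given in electronic energy and a barrier is counted from the separated molecules, unless something else is named. For these two additions to the alkene, going from the acetyl member to the vinyl member lowers the barrier in electronic energy above the separated molecules at ωB97M-V/def2-TZVP//B3LYP-D3(BJ)/def2-SVP in the gas phase by 4.6 kcal/mol, from 7.4 kcal/mol to 2.8 kcal/mol.

A barrier alone says nothing about structure, and the transition states have to be inspected. For what follows, one definition is needed: by bond order is meant the Wiberg bond order in the IAO basis, by charge the IAO charge, at B3LYP-D3(BJ)/def2-SVP. Where on the path do these structures lie? In the calculation, the transition state is early in both members.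

The group stands on C2. The bond to ask about next is C2-C5. Here C2-C5 at the transition state of the acetyl member, 2.54 Å, is shorter than that bond at the transition state of the vinyl member, 2.60 Å. And C1-C4, at the methylene end? The optimised structures give this answer: C1-C4 at the transition state of the acetyl member, 2.16 Å, is shorter than that bond at the transition state of the vinyl member, 2.26 Å. Do the two new bonds have equal length inside one structure? Computed side by side, C2-C5 at the transition state of the acetyl member, 2.54 Å, is longer than C1-C4, 2.16 Å, and C2-C5 at the transition state of the vinyl member, 2.60 Å, is longer than C1-C4, 2.26 Å.

Next, the charges, beginning at the atom carrying the group: the charge on C2 at the transition state of the acetyl member, -0.20 e, is more negative than that at the transition state of the vinyl member, -0.13 e. At the methylene end, the charge on C1 at the transition state of the acetyl member, -0.20 e, is more positive than that at the transition state of the vinyl member, -0.26 e. What of the alkene carbons? On that side, the charge on C5 at the transition state of the vinyl member, -0.03 e, is more negative than that at the transition state of the acetyl member, 0.00 e, while the charge on C4 at the transition state of the acetyl member, -0.16 e, and that at the transition state of the vinyl member, -0.16 e, are about the same.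

Where does each reaction end? As computed, the reaction energy in electronic energy between the separate, relaxed molecules of the two sides at ωB97M-V/def2-TZVP//B3LYP-D3(BJ)/def2-SVP in the gas phase for the vinyl member, -67.8 kcal/mol, is lower than that for the acetyl member, -56.0 kcal/mol. One check on the barriers remains: the barrier in electronic energy above the separated molecules at B3LYP-D3(BJ)/def2-SVP in the gas phase for the vinyl member, -0.7 kcal/mol, is lower than that for the acetyl member, 2.5 kcal/mol.

Does the C1-C4 distance at the transition state go along with the barrier here?

In this pair the lower barrier in electronic energy above the separated molecules at ωB97M-V/def2-TZVP//B3LYP-D3(BJ)/def2-SVP in the gas phase goes with the longer C1-C4 distance at the transition state.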